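`C[Si](C)(C)C[CH2:2][C:1]Cl`

Which bonds have to be made and broken among the named atoms C1, C2 and H2 in `C[Si](C)(C)C[CH2:2][C:1]Cl>>C[Si](C)(C)C/[CH:2]=[CH:1]/Cl`?

The step drawn here, read from left to right, is a 1,2-shift of hydrogen in a singlet carbene.

H2-C2 breaks and H2-C1 forms. C2-C1 rises to a double bond. These three entries are the whole list of bonds that change.

What is the reactant? It is a neutral molecule with no formal charge on any atom as drawn. Its backbone runs from a silicon atom through an unlabelled methylene carbon to C2 and then to C1. The silicon atom bears three methyl groups in addition to that methylene carbon, making a trimethylsilyl group.

What sits at the reacting atoms? C1 is the carbene carbon. It has two bonds, one to C2 and one to a chlorine atom, and it carries no hydrogen. C2 has four bonds: one to C1, one to the unlabelled methylene carbon, one to H2 and one to a second hydrogen, which carries no label and stays in place.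

What is new in the product? The new features are the double bond between C2 and C1 and the bond from C1 to H2. C1 now bears the chlorine atom and the former H2, and C2 bears one hydrogen and the methylene carbon that leads to silicon. The double bond is drawn with the chlorine atom and that methylene carbon on opposite sides.

Both barriers are electronic energies in the gas phase, counted from the reactant at its lowest located minimum, on geometries from B3LYP-D3(BJ)/def2-SVP.

6.8 kcal/mol at B3LYP/def2-SVP, 7.5 kcal/mol at B3LYP-D3(BJ)/def2-SVP: this step's barrier moves by +0.7 kcal/mol between the two.

That move has a median of +0.3 kcal/mol in its class (117 steps computed alike) and runs from 0.0 kcal/mol to +1.3 kcal/mol in eight of ten: this step lies inside that span.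

A small median move, +0.3 kcal/mol: what counts on a next step of this class computed alike is the allowance, 1.0 kcal/mol around the barrier at B3LYP/def2-SVP with the median added: it held in eight of ten or more of these steps.

For this step the sum is 7.1 kcal/mol and the barrier at B3LYP-D3(BJ)/def2-SVP 7.5 kcal/mol: 0.4 kcal/mol apart, within the allowance; without the median added the miss is 0.7 kcal/mol; this step is one of the 117 steps counted.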